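I begin with what the forecaster had: the structures, the bonds that change and the question asked. It had no computed number. So I look at the step as drawn: `O=C(O)c1c(OC([C@@H]2C[C@H](CN2C(=O)CCC)[N:3](C)[CH2:5])=O)cccc1.[CH:1](=[CH2:9])C(=O)OC>>O=C(O)c1ccccc1OC(=O)[C@@H]1C[C@H](CN1C(=O)CCC)[N:3]([CH2:5][CH2:9][CH:1]C(=O)OC)C`

The drawing shows an addition of a carbon radical to an alkene that bears an acceptor group.

I read the structures. The substrate carries the radical carbon C5 on N3. The methyl acrylate has its double bond between C1 and C9, and C1 bears the ester group. One bond forms, C5-C9. C9-C1 turns into a single bond, and the product has its unpaired electron on C1.

Now the forecast. The forecaster reasoned that the lone pair on N3 would raise the energy of the singly occupied orbital at C5. That would make the radical strongly nucleophilic. The acrylate should offer a low-lying acceptor orbital with its largest coefficient at C9. The forecaster expected a clearly exothermic step, since a sigma bond should replace a pi bond and the new radical should be delocalised into the carbonyl. The forecaster reasoned that the transition state should therefore be early, with the forming bond still long. It expected C5-C9 slightly longer there than for a simple alkyl radical adding to an unactivated alkene.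

For the barrier, the forecaster reasoned that the intrinsic cost should be small. It argued that this large substrate could hold the acrylate through dispersion and weak polar contacts. Some of that binding should be lost at the reactive geometry, so the barrier should be higher than one counted from separated partners. Polar stabilisation should keep it low all the same.

I turn to the calculation, and barriers count from the two partners' complex, in gas-phase electronic energy. The origin of coordinates and energies is the neural network potential OrbMol v2.

The forming bond comes before anything else. The optimised transition state has C5-C9 of length 2.53 Å in the transition structure, and the forecast of 2.35 Å for C5-C9 proved 0.18 Å too short. Beside it stands C5-C9 at 1.56 Å at the product end.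

Next I set the pictures of the alkene bond side by side: C9-C1 at 1.32 Å at the path's reactant end, C9-C1 at 1.34 Å at the saddle point and C9-C1 at 1.47 Å at the end of the path.

The bond from the radical carbon to nitrogen gets the same treatment: N3-C5 at 1.38 Å in the path's first minimum, N3-C5 at 1.37 Å at the transition state and N3-C5 at 1.45 Å at the path's product end.

Now the energies. The step carries a -21.2 kcal/mol reaction energy, from the first minimum to the last.

One height remains, and I commit to it: the calculation gives a barrier of 1.2 kcal/mol, and the blind guess of 6.0 kcal/mol for the barrier ended up 4.8 kcal/mol too high. The barrier counts from a single conformer and arrangement of the partners, and a lower one may exist. The potential was built to copy ωB97M-V with def2-TZVPD. A hydrogen bond that is not drawn joins a hydroxyl hydrogen of the substrate to a bridging oxygen of the methyl acrylate at all three points.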